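`CC[N+:6](=[CH2:5])[O-:9].C1[CH:3]=[CH:7]1`

Both reactions bring the same ring of three carbons, `[CH:7]1=[CH:3]C1`, to the same reacting unit: a methylene carbon, C5, doubly bonded to a cationic nitrogen, N6, which also carries an anionic oxygen, O9. Two bonds form, C5-C3 and O9-C7, with C3 and C7 the doubly bonded carbons of the ring. C3-C7 and C5-N6 each drop to a single bond. At the endo transition state of each reaction, the reacting atoms form a ring of five atoms.

The one difference is the group on N6: ethyl in `[CH2:5]=[N+:6]([O-:9])CC`, (methoxycarbonyl)methyl in `[CH2:5]=[N+:6]([O-:9])CC(=O)OC`. In the second of these, a methylene carbon stands between N6 and the ester group. N6 itself takes part in neither new bond, yet it is an end of C5-N6 and the direct neighbour of C5 and O9, the atoms that take up the new bonds. What does a change at this position do to the barrier? How far has each new bond come at the transition state of each member, what charges sit on the four atoms that bond, and where does the step end?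

For the energies, energies are given in electronic energy at ωB97M-V/def2-TZVP//B3LYP-D3(BJ)/def2-SVP in the gas phase, unless something else is named, and a barrier is counted from the separated molecules. In the calculation, going from the ethyl member to the (methoxycarbonyl)methyl member lowers the barrier in electronic energy above the separated molecules at ωB97M-V/def2-TZVP//B3LYP-D3(BJ)/def2-SVP in the gas phase by 1.4 kcal/mol, from 6.5 kcal/mol to 5.1 kcal/mol.

For the transition states, the bond orders are of Wiberg's kind, in the IAO basis and the charges are IAO charges, at B3LYP-D3(BJ)/def2-SVP. As for position along the path, the transition state is early in both members. Which of the two new bonds has come further in the ethyl member? C5-C3 and O9-C7 are about equally far along at the transition state of the ethyl member. And in the (methoxycarbonyl)methyl member? At the transition state of the (methoxycarbonyl)methyl member, C5-C3 and O9-C7 are about equally far along. Across the pair, the two members are about the same in the share of its change in bond order that C5-C3 has made, the share of its change in bond order that O9-C7 has made, the charge on C5, the charge on O9, the charge on C3 and the charge on C7, all at the transition state.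

Where does each step end? The reaction energy in electronic energy between the separate, relaxed molecules of the two sides at ωB97M-V/def2-TZVP//B3LYP-D3(BJ)/def2-SVP in the gas phase for the ethyl member, -58.9 kcal/mol, is higher than that for the (methoxycarbonyl)methyl member, -61.6 kcal/mol.

The barriers return in a second comparison: the barrier in electronic energy above the separated molecules at B3LYP-D3(BJ)/def2-SVP in the gas phase for the ethyl member, 1.9 kcal/mol, and that for the (methoxycarbonyl)methyl member, 0.9 kcal/mol, are about the same.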